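What can be read off the drawing, before any number? The reaction is `[N-:4]=[N+:7]=[O:1].C[C:9](C)=[CH:5]C1CCC1>>C[C:9]1(C)[O:1][N:7]=[N:4][C@H:5]1C1CCC1`. Here O1 of the three-atom partner closes onto C9, which bears two methyl groups, and N4 closes onto C5, which bears one hydrogen and the cyclobutyl group. Each product is a ring of five atoms. The other member is `[N-:4]=[N+:7]=[O:1].CCOC(=O)[CH:5]=[C:9](C)C>>CCOC(=O)[C@H:5]1[N:4]=[N:7][O:1][C:9]1(C)C`, drawn alike, with the ethoxycarbonyl group on C5. The group that varies stands directly on C5, an atom that gains a bond, while C9 keeps its two methyl groups in both members.

What should this change do, judged from the structures alone? The forecaster reasoned that the alkene's filled orbital would donate into the dipole's empty orbital, and that a more electron-rich alkene would have a lower barrier. The cyclobutyl group was thought to be a mild donor with no conjugation to lose. The forecaster expected the ester group to pull electron density out of the double bond and to give up conjugation as C5 turns tetrahedral. The forecaster concluded that the cyclobutyl member would have the lower barrier, and it guessed a size for the gap.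

The setting, unless another is named: electronic energy, ωB97M-V/def2-TZVP//B3LYP-D3(BJ)/def2-SVP, the gas phase, with a barrier measured from the separated molecules. The blind forecast that the cyclobutyl member would have the lower barrier holds: the barrier in electronic energy above the separated molecules at ωB97M-V/def2-TZVP//B3LYP-D3(BJ)/def2-SVP in the gas phase for the cyclobutyl member, 27.1 kcal/mol, is lower than that for the ethoxycarbonyl member, 28.4 kcal/mol. As to the size of the gap, the blind forecast of 3.0 kcal/mol for the gap by which the cyclobutyl member would lie below the other, both barriers taken in electronic energy above the separated molecules at ωB97M-V/def2-TZVP//B3LYP-D3(BJ)/def2-SVP in the gas phase, came out 1.7 kcal/mol too large, which counts as a hit.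

What does the exchange on C5 do to the barrier, stated from one member to the other? The barrier in electronic energy above the separated molecules at ωB97M-V/def2-TZVP//B3LYP-D3(BJ)/def2-SVP in the gas phase of the cyclobutyl member lies 1.3 kcal/mol below that of the ethoxycarbonyl member. A sceptic also asks for the pair of barriers at the geometry's own level: the barrier in electronic energy above the separated molecules at B3LYP-D3(BJ)/def2-SVP in the gas phase for the cyclobutyl member, 21.6 kcal/mol, is lower than that for the ethoxycarbonyl member, 24.0 kcal/mol.

The transition states come next, and the terms need fixing first: the charges are IAO charges and the bond orders are of Wiberg's kind, in the IAO basis, at B3LYP-D3(BJ)/def2-SVP. How far have N4-C5 and O1-C9 come in each member? The mean share of their change in bond order that the two forming bonds have made at the transition state of the ethoxycarbonyl member, 41%, and that at the transition state of the cyclobutyl member, 38%, are about the same. How evenly do these two bonds change? The synchronicity at the transition state of the ethoxycarbonyl member, 0.93, is larger than that at the transition state of the cyclobutyl member, 0.84. Where on the path does each saddle point stand? The transition state of the cyclobutyl member is early, while the transition state of the ethoxycarbonyl member is central. And where does each step end? The reaction energy in electronic energy between the separate, relaxed molecules of the two sides at ωB97M-V/def2-TZVP//B3LYP-D3(BJ)/def2-SVP in the gas phase for the cyclobutyl member, -15.5 kcal/mol, is lower than that for the ethoxycarbonyl member, -9.2 kcal/mol.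

That leaves the charges, beginning at the atom that carries the varied group. What sits on C5? The charge on C5 at the transition state of the cyclobutyl member, -0.13 e, is more positive than that at the transition state of the ethoxycarbonyl member, -0.20 e. What sits on N4, the atom arriving at C5? The charge on N4 at the transition state of the ethoxycarbonyl member, -0.15 e, is more positive than that at the transition state of the cyclobutyl member, -0.18 e. What sits on C9, at the other end of the old double bond? The charge on C9 at the transition state of the ethoxycarbonyl member, 0.14 e, is more positive than that at the transition state of the cyclobutyl member, 0.10 e.

Does the barrier go along with the charge on C9 in this pair?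

In this pair the lower barrier in electronic energy above the separated molecules at ωB97M-V/def2-TZVP//B3LYP-D3(BJ)/def2-SVP in the gas phase goes with the less positive charge on C9 at the transition state.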